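`CC[CH:5]=[C:7]=O.Fc1cc(F)cc([CH:6]=[O:9])c1>>CC[C@@H:5]1[C:7](=O)[O:9][C@@H:6]1c1cc(F)cc(F)c1`

`O=[C:7]=[CH:5]F.Fc1cc(F)cc([CH:6]=[O:9])c1>>O=[C:7]1[C@H:5](F)[C@H:6](c2cc(F)cc(F)c2)[O:9]1`

Taken from left to right as drawn, the one reaction is a [2+2] cycloaddition of a ketene with a carbonyl compound to a beta-lactone and so is the other.

A single group separates the two reactions: the ethyl member carries an ethyl group on C5 of the ketene, and the fluoro member carries a fluorine atom there. On the left-hand side of each reaction stand two molecules. One is the ketene, in which C5 bears one hydrogen and the varied group, is doubly bonded to C7, and C7 is doubly bonded to an oxygen atom. The other, the same aldehyde in both members, is a benzaldehyde whose ring bears two fluorine atoms, both meta to the ring carbon that carries the aldehyde group; its aldehyde carbon is C6, doubly bonded to O9. On the right-hand side of each reaction stands one molecule, a beta-lactone, whose four-membered ring runs through C5, C6, O9 and C7, with C7 as the carbonyl carbon of the ring. The right-hand side has two bonds that the left-hand side lacks: C5-C6 and C7-O9. Of the double bonds on the left, C5-C7 drops to a single bond, and C6-O9 drops to a single bond. The varied group stands on C5 on both sides, and so on an atom whose bonds change. On the left that atom is bonded to C7; on the right it is a ring carbon bonded to C6 and C7. In the ethyl member the methylene carbon of the group is bonded to C5, and its methyl carbon is two bonds from C5.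

A reaction energy is, for both members, the difference between the separate, relaxed molecules of the two sides, left-hand side subtracted from right-hand side; two reaction energies within 1.0 kcal/mol of each other are too close to call; otherwise the more negative one is named as the lower; in the solvent model no structure is relaxed again: reactants and products stand as optimised in the gas phase; what is compared throughout is the electronic reaction energy at B3LYP-D3(BJ)/def2-SVP.

For the reaction energy in the gas phase the calculation returns -31.1 kcal/mol for the ethyl member and -39.9 kcal/mol for the fluoro member: a difference of 8.8 kcal/mol, and the fluoro member lies lower.

In a conductor-like polarizable continuum model of toluene the ethyl member shows a reaction energy of -31.3 kcal/mol, the fluoro member one of -40.3 kcal/mol; the difference comes to 9.0 kcal/mol, and the lower value belongs to the fluoro member.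

The fluoro member's reaction energy less the ethyl member's equals the energy of an exchange on paper, in which the fluoro member's reaction runs forwards and the ethyl member's backwards.

Putting the conductor-like model of toluene in place of the gas phase shifts the ethyl member's reaction energy by -0.2 kcal/mol and the fluoro member's by -0.4 kcal/mol; the difference between the two changes by 0.2 kcal/mol, from -8.8 kcal/mol to -9.0 kcal/mol.

For this class the count runs over 461 pairs, which draw on 357 reactions: a pair's difference changes by a median of 0.2 kcal/mol, against 0.2 kcal/mol for a reaction energy alone, both as sizes; in eight pairs out of ten the change is 0.4 kcal/mol or less; for the 393 pairs that can be ranked in the gas phase, the ranking in the conductor-like model of toluene is the same in 387, reversed in none and too close to call in 6; that count includes this pair.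

For one more pair from the class, the difference in the gas phase is kept as the estimate in the conductor-like model of toluene, with 0.4 kcal/mol either way covering eight cases out of ten; the lower member stays the lower in 387 of 393 pairs that can be ranked; in this class one reaction energy alone shifts no more than a difference changes: 0.2 kcal/mol against 0.2 kcal/mol in the median; the accuracy of the continuum model is not what these counts test.

Held against that rule, this pair's difference changes by 0.2 kcal/mol, within the rule's 0.4 kcal/mol; and the fluoro member keeps the lower reaction energy from the gas phase to the conductor-like model of toluene.

How often such an estimate holds was counted on some computed cases of the class; for further cases it may hold less often.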